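Which bonds change in `CCC[C:5](CCC)=[O+:8][O-:9].[OH2:2]>>CCC[C:5](CCC)([O:8][OH:9])[OH:2]`, and what stands on each side of the arrow?

Two bonds have to be made, C5-O2 and O9-H2, and one has to be broken, O2-H2. The step drawn here, read from left to right, is an addition of the O-H bond of a single water or alcohol molecule across a carbonyl oxide, computed in the gas phase. On the left stand two molecules. The carbonyl oxide is `CCC[C:5](CCC)=[O+:8][O-:9]`, and its carbon C5 bears two straight propyl chains. C5 is double-bonded to O8, O8 carries a formal positive charge, and the terminal oxygen O9 carries a formal negative charge. The other molecule is water, `[OH2:2]`, whose oxygen is O2 and one of whose two hydrogens is H2. On the right stands a single molecule, `CCC[C:5]([OH:2])(CCC)[O:8][OH:9]`. C5-O2 is the new bond between the water oxygen and the carbon of the carbonyl oxide, and O2 is now the oxygen of a hydroxyl group on C5. O9-H2 is the new bond at the terminal oxygen, and O2-H2 is lost. C5-O8 drops to a single bond. C5 has three neighbours on the left and four on the right. O8, O9 and H2 make up a hydroperoxy group on C5. The product is drawn with formal charges on neither O8 nor O9.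

Both reaction energies are differences between the separate, relaxed molecules of the two sides, product side less reactant side; throughout this class two molecules become one; a single level serves throughout, B3LYP-D3(BJ)/def2-SVP in the gas phase, for geometries and harmonic frequencies too; free energies are for ideal gases at 298.15 K, each species at 1 atm. This step has an electronic reaction energy of -43.7 kcal/mol; in free energy it stands at -28.5 kcal/mol: a correction of +15.2 kcal/mol. Two molecules end as one, so free motion has turned into vibration: the entropy term alone comes to +12.1 kcal/mol; beside the entropy term stands +3.1 kcal/mol of zero-point energy and thermal enthalpy. Taking every class together, over 22,021 computed steps in which two molecules become one, none larger than 28 non-hydrogen atoms, +18.1 kcal/mol is the median correction, and from +16.1 kcal/mol to +19.7 kcal/mol lie four in five; for a similar step of a class not counted here: add 18.1 kcal/mol to its electronic reaction energy; margin 2.0 kcal/mol. That count is mostly of cycloadditions, though, and a whole class of any kind can lie outside its margin, often at about 15 kcal/mol. In this one class 95 steps are counted: median correction +15.4 kcal/mol, four fifths of them between +13.6 kcal/mol and +16.6 kcal/mol; this step lies inside that range. For a further step of the class: add 15.4 kcal/mol to its electronic reaction energy to obtain the one in free energy; margin 1.8 kcal/mol, as far as that range reaches from the median; neither margin says how accurate a reaction energy is at this level: each measures the spread of the correction. The coarser rule, worked on this step, gives -25.6 kcal/mol where the calculation has -28.5 kcal/mol: 2.9 kcal/mol apart, outside the coarser rule's margin of 2.0 kcal/mol. With the class known, -43.7 kcal/mol plus 15.4 kcal/mol comes to -28.3 kcal/mol, which leaves 0.2 kcal/mol to the computed -28.5 kcal/mol, inside the class's margin of 1.8 kcal/mol; here the class's rule comes nearer.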